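The question: which bonds does this step make and break, and how far apart do its two reaction energies lie?

In `C1C[C:7](=[O+:3][O-:4])C1`, the ring carbon C7 bears O3 by a double bond; O3 carries the formal positive charge, and O4, at the end of the chain, carries the formal negative charge. The ring of this molecule has four carbon atoms. In the thiol `FC(F)CC[SH:8]`, S8 bears H8 and a chain of two methylene groups that ends in a difluoromethyl group, whose carbon is the third from S8. The reaction as drawn is `C1C[C:7](=[O+:3][O-:4])C1.FC(F)CC[SH:8]>>FC(F)CC[S:8][C:7]1([O:3][OH:4])CCC1`. As drawn, from left to right, this step is an addition of the S-H bond of a single thiol molecule across a carbonyl oxide, computed in the gas phase.

The product `FC(F)CC[S:8][C:7]1([O:3][OH:4])CCC1` is a single molecule. C7-S8 is a new bond, joining the sulfur of the thiol to the ring carbon. O4-H8 is a new bond as well, and it completes a hydroperoxy group made up of O3, O4 and H8. S8-H8 breaks, and the former H8 stands on O4 on the product side. C7-O3 drops to a single bond, and the product is drawn with no formal charges on O3 or O4. S8, a thiol sulfur on the reactant side, is a sulfide sulfur on the product side, and C7 bears both sulfur and oxygen there.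

In this class two molecules become one; both reaction energies are differences between the separate, relaxed molecules of the two sides, product side less reactant side; everything here is at B3LYP-D3(BJ)/def2-SVP in the gas phase, the geometries and harmonic frequencies too; the free energies refer to 298.15 K and to ideal gases at 1 atm each; by the entropy term is meant minus the temperature times the step's change of entropy: plus where entropy falls, minus where it rises. The electronic reaction energy of this step, -50.1 kcal/mol, becomes -31.7 kcal/mol in free energy: the correction amounts to +18.4 kcal/mol. One molecule is left where two moved and turned freely, their lost motion now vibration: the entropy term alone comes to +14.2 kcal/mol; the rest of the correction, +4.2 kcal/mol, is zero-point energy and thermal enthalpy. Over 30,148 computed steps of every class in which two molecules become one (up to 28 non-hydrogen atoms), the middle one of the corrections is +18.1 kcal/mol; four in five stay between +16.0 kcal/mol and +19.8 kcal/mol; so the rule by the count of molecules reads, for a step of no known class: its electronic reaction energy plus 18.1 kcal/mol, with 2.1 kcal/mol as the margin. That margin comes from the classes counted, most of them cycloadditions, and does not hold for every class: many steps that join two molecules add only about 15 kcal/mol. Taken by itself, this class has 92 counted steps with a median correction of +17.8 kcal/mol, and +17.0 kcal/mol to +19.1 kcal/mol holds four in five; this step lies inside that range. The class's own rule puts the reaction energy in free energy of a further step of the class at its electronic reaction energy plus 17.8 kcal/mol, margin 1.3 kcal/mol (that range's widest reach from the median: at least four in five of the counted corrections are inside that margin); it is the correction's spread that the margin measures: how accurate the reaction energy is at this level is another matter. For this step the estimate by the count of molecules is -32.0 kcal/mol, the computed value -31.7 kcal/mol: 0.3 kcal/mol away, inside the count's margin of 2.1 kcal/mol. By the class's rule the estimate is -50.1 kcal/mol plus 17.8 kcal/mol, or -32.3 kcal/mol: a gap of 0.6 kcal/mol to the computed -31.7 kcal/mol, inside that rule's margin of 1.3 kcal/mol; of the two the rule by the count of molecules lands nearer.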